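Pair notes, diazo partner plus pyridyl alkyne. The drawing for the hydrogen member: `[CH2:8]=[N+:4]=[N-:7].c1ccc([C:5]#[CH:6])nc1>>c1ccc([C:5]2=[CH:6][N:7]=[N:4][CH2:8]2)nc1`. The diazo partner `[CH2:8]=[N+:4]=[N-:7]` carries two hydrogens on C8, and the alkyne `[CH:6]#[C:5]c1ccccn1` carries the pyridyl ring on C5, with one hydrogen on C6. Two bonds form, C8-C5 and N7-C6, while C5-C6 drops from a triple to a double bond and C8-N4 drops to a single bond in the ring of `C1=C(c2ccccn2)CN=N1`.

The one change: the ethyl member starts from `CC[CH:8]=[N+:4]=[N-:7]`, with an ethyl group in place of one hydrogen on C8. That puts the group directly on an atom that gains a bond, and that new bond goes to the carbon holding the pyridyl ring. The alkyne is the same in both members.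

The forecaster reasoned that an alkyl donor would raise the filled frontier orbital of the dipole. It assumed that this orbital and the empty orbital of the alkyne would govern the cycloaddition. That should help the ethyl member reach its transition state. Against that, the ethyl group should also get in the way as C8 closes on C5 beside the pyridyl ring. The forecaster judged that this penalty would cancel only part of the electronic gain. The forecaster concluded that the ethyl member would have the slightly lower barrier.

Unless something else is named, an energy here is an electronic energy at ωB97M-V/def2-TZVP on geometries from B3LYP-D3(BJ)/def2-SVP in the gas phase and a barrier is counted from the separated molecules. The blind forecast that the ethyl member would have the lower barrier holds: the barrier in electronic energy above the separated molecules at ωB97M-V/def2-TZVP//B3LYP-D3(BJ)/def2-SVP in the gas phase for the ethyl member, 10.5 kcal/mol, is lower than that for the hydrogen member, 12.9 kcal/mol. Next, the size of the gap: the blind forecast of 1.5 kcal/mol for the gap by which the ethyl member would lie below the other, both barriers taken in electronic energy above the separated molecules at ωB97M-V/def2-TZVP//B3LYP-D3(BJ)/def2-SVP in the gas phase, came out 0.9 kcal/mol too small, which counts as a hit. In the calculation, the barrier in electronic energy above the separated molecules at ωB97M-V/def2-TZVP//B3LYP-D3(BJ)/def2-SVP in the gas phase of the ethyl member lies 2.4 kcal/mol below that of the hydrogen member.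

Now the two transition states. The ethyl group stands on C8. The bond to look at next is C8-C5, the one that C8 makes to the pyridyl-bearing carbon. C8-C5 at the transition state of the ethyl member, 2.26 Å, is longer than that bond at the transition state of the hydrogen member, 2.22 Å. Then the other new bond, N7-C6, at the opposite end of the dipole from the ethyl group. N7-C6 at the transition state of the ethyl member, 2.37 Å, is shorter than that bond at the transition state of the hydrogen member, 2.42 Å.

For how far the bonds have come, bond orders are Wiberg bond orders in the IAO basis, at B3LYP-D3(BJ)/def2-SVP. The two members are about the same in the mean share of their change in bond order that the two forming bonds have made and the synchronicity, all at the transition state. On position along the path, the transition state is early in both members.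

Where the step ends is the remaining question for the two members. The reaction energy in electronic energy between the separate, relaxed molecules of the two sides at ωB97M-V/def2-TZVP//B3LYP-D3(BJ)/def2-SVP in the gas phase for the ethyl member, -62.8 kcal/mol, is lower than that for the hydrogen member, -60.0 kcal/mol.

One last look, at the barriers from the method that built the geometries. The barrier in electronic energy above the separated molecules at B3LYP-D3(BJ)/def2-SVP in the gas phase for the hydrogen member, 9.1 kcal/mol, is higher than that for the ethyl member, 6.6 kcal/mol.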